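What is drawn on the two sides, and which groups stand at the reacting atoms? The reaction as drawn is `CC(=O)[N-:1][N+:7](C)=[CH2:9].CC(=O)[C:4]#[CH:6]>>CC(=O)[N:1]1[N:7](C)[CH2:9][CH:6]=[C:4]1C(C)=O`.

As drawn, from left to right, this step is a 1,3-dipolar cycloaddition of an azomethine imine to an alkyne.

What makes up the left-hand side? One molecule, `[CH2:9]=[N+:7](C)[N-:1]C(C)=O`, is a short chain of N1 and N7 that ends in the methylene carbon C9. N1 bears an acetyl group and the formal negative charge. N7 bears a methyl group and the formal positive charge, and a double bond joins it to C9. The other molecule, `[CH:6]#[C:4]C(C)=O`, is an alkyne in which C4 bears an acetyl group and C6 bears a hydrogen.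

What stands on the right-hand side? A single molecule, `CC(=O)C1=CCN(C)N1C(C)=O`, stands there. It is a five-membered ring that carries no formal charge.

Which bonds are new? Two bonds form. C9-C6 joins the methylene carbon to the alkyne carbon that bears the hydrogen. N1-C4 joins the nitrogen that bears an acetyl group to the alkyne carbon that bears the other acetyl group.

What is gone? No link between two atoms is lost outright. The double bond C9-N7 drops to a single bond, and the triple bond C6-C4 stands as a double bond in the ring.

Everything here is at B3LYP-D3(BJ)/def2-SVP in the gas phase, the geometries and harmonic frequencies too; each reaction energy is the difference between the separate, relaxed molecules of the two sides: what the product side has, less what the reactant side has; throughout this class two molecules become one; free energies are for ideal gases at 298.15 K, each species at 1 atm.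

This step has an electronic reaction energy of -67.4 kcal/mol; in free energy it stands at -48.9 kcal/mol: a correction of +18.5 kcal/mol.

Two molecules end as one, so free motion has turned into vibration: the entropy term alone comes to +15.2 kcal/mol; zero-point energy and thermal enthalpy make up the other +3.3 kcal/mol of the correction.

Class aside, over 22,021 computed steps in which two molecules become one, none larger than 28 non-hydrogen atoms, +18.1 kcal/mol is the median correction, and from +16.1 kcal/mol to +19.7 kcal/mol lie four in five; for a step whose class is not counted, that gives: electronic reaction energy plus 18.1 kcal/mol, margin 2.0 kcal/mol. That margin comes from the classes counted, most of them cycloadditions, and does not hold for every class: many steps that join two molecules add only about 15 kcal/mol.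

For the 137 steps counted in this class alone the correction has a median of +18.1 kcal/mol and spans +16.6 kcal/mol to +19.4 kcal/mol in four cases of five; this step lies inside that range.

The reaction energy in free energy of a further step of this class is estimated by its electronic reaction energy plus 18.1 kcal/mol, the margin being 1.5 kcal/mol, as far as that range reaches from the median; such a margin covers the correction alone and says nothing of how accurate either reaction energy is.

On this step, by the count of molecules alone, -67.4 kcal/mol plus 18.1 kcal/mol gives -49.3 kcal/mol, 0.4 kcal/mol from the computed -48.9 kcal/mol: inside the count's margin of 2.0 kcal/mol.

By the class's median, -67.4 kcal/mol plus 18.1 kcal/mol, the estimate for this step is -49.3 kcal/mol: a gap of 0.4 kcal/mol to the computed -48.9 kcal/mol, inside the class's margin of 1.5 kcal/mol; the two estimates are equally close.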